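`[CH2:6]=[NH+:1][CH2-:2].C[C:4]#[C:5]C1CCC1`

Start with what sits on the atoms that react. On the left is a three-atom unit. C6 is a bare methylene end, double-bonded to N1, and N1 carries one hydrogen and the plus charge. N1 is also joined to C2, a second methylene end, and C2 carries the minus charge. So both carbon ends of this unit hold only hydrogens. The partner is an alkyne with two different ends: C4 carries a methyl group and C5 carries a cyclobutyl ring. Drawn out, the step is `[CH2:6]=[NH+:1][CH2-:2].C[C:4]#[C:5]C1CCC1>>C[C:4]1=[C:5](C2CCC2)[CH2:2][NH:1][CH2:6]1`.

The step drawn here, read from left to right, is a 1,3-dipolar cycloaddition of an azomethine ylide to an alkyne.

The product is a five-membered ring holding one nitrogen, with the methyl group and the cyclobutyl ring on neighbouring carbons. Two bonds form, C6-C4 and C2-C5. C6 goes to the carbon with the methyl group, and C2 goes to the carbon with the cyclobutyl ring. C6-N1 drops to a single bond. C4-C5 is drawn triple on the left and double on the right, and it stays in the new ring. N1 ends up as a plain ring nitrogen with one hydrogen, and the drawing of the product carries neither of the two charges. The drawing leaves open how high the climb is and where on the path the transition state lies.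

For the energies, energies are given in electronic energy at B3LYP-D3(BJ)/def2-SVP in the gas phase and a barrier is counted from the complex of the two partners, unless something else is named. For the bonds, by bond order is meant the Wiberg bond order in the IAO basis.

Look at C6-C4 and C2-C5 on the way up. 25% into the stretch of the path in which the bonds change, the electronic energy at B3LYP-D3(BJ)/def2-SVP in the gas phase stands at 5.5 kcal/mol above the complex of the two partners; C6-C4 is 2.54 Å long (bond order 0.17), C2-C5 is 2.56 Å long (0.16).

Where does the transition state lie? The transition state is reached at 30% of the stretch of the path in which the bonds change.

And how far have the bond changes come at that point? Judged by how far the bond changes have come at the transition state, 20% on average (under 40% early, over 60% late), the transition state is early; the per cent of the stretch says where it lies on the way, which is another measure. The path runs in one stage.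

How high is the climb to that transition state? The calculation finds a barrier that comes to 5.7 kcal/mol above the complex of the two partners, in electronic energy at B3LYP-D3(BJ)/def2-SVP in the gas phase. Beside it stands a barrier that comes to 6.5 kcal/mol above the complex of the two partners, in electronic energy at ωB97M-V/def2-TZVP//B3LYP-D3(BJ)/def2-SVP in the gas phase.

On the way down, look at C6-C4 and C2-C5 again, the two bonds that tie the ring shut. 98% into the stretch of the path in which the bonds change, the electronic energy at B3LYP-D3(BJ)/def2-SVP in the gas phase stands at 57.6 kcal/mol below the complex of the two partners; C6-C4 is 1.61 Å long (bond order 0.95), C2-C5 is 1.65 Å long (0.93).

From the point at 98% of that stretch the energy has 17.1 kcal/mol yet to fall to the minimum at the product end of the path. The step carries a reaction energy that comes to -74.7 kcal/mol between the minima at the two ends of the path, in electronic energy at B3LYP-D3(BJ)/def2-SVP in the gas phase.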